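The reaction as drawn is `Cl/[CH:9]=[CH:7]\[CH:1]=[CH2:4].N#C[C:6]#[CH:8]>>N#C[C:6]1=[CH:8][C@@H:9](Cl)[CH:7]=[CH:1][CH2:4]1`. The step drawn here, read from left to right, is a Diels-Alder reaction with an alkyne as the dienophile. Two new carbon-carbon bonds have to be made, C4-C6 and C9-C8, and the double bonds C7-C9 and C4-C1 and the triple bond C6-C8 have to give way. The diene is an open chain of four carbons: C9 bears a chlorine atom and a hydrogen, and C4 is a methylene end. The drawing gives C7-C9 the Z configuration. The alkyne has a cyano group on C6 and a hydrogen on C8. The methylene carbon C4 bonds to the cyano-bearing C6, and the chlorine-bearing C9 bonds to C8. C7-C9 and C4-C1 each drop to a single bond, C6-C8 becomes a double bond, and C1-C7 rises to a double bond. The product is a six-membered carbon ring with two double bonds, and C9 is a stereocentre in it, drawn as one enantiomer. Both levels are run on one set of geometries, from B3LYP-D3(BJ)/def2-SVP; reaction energies are differences between the separate, relaxed molecules of the two sides; electronic energies in the gas phase are used throughout. This step's reaction energy reads -66.5 kcal/mol at B3LYP-D3(BJ)/def2-SVP and -61.0 kcal/mol at B3LYP-D3(BJ)/def2-TZVP; the shift is +5.5 kcal/mol. Within the class, over 121 counted steps, shifts run from +4.9 kcal/mol to +8.3 kcal/mol in eight cases of ten, with a median of +5.7 kcal/mol; among those counted, this step lies inside that span. For a further step in this class, its reaction energy at B3LYP-D3(BJ)/def2-SVP plus 5.7 kcal/mol stands for the one at B3LYP-D3(BJ)/def2-TZVP, usually to within 2.6 kcal/mol, that span's farthest reach from its median; what the margin covers is the shift's spread among the counted steps, not the error of either level. This step by the rule: -66.5 kcal/mol plus 5.7 kcal/mol comes to -60.8 kcal/mol; the calculation at B3LYP-D3(BJ)/def2-TZVP has -61.0 kcal/mol, a gap of 0.2 kcal/mol, inside the margin.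

How often such an estimate holds was counted on some computed cases of the class; for further cases it may hold less often.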